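Take nothing on trust and begin with the labels: `[H]/[N:13]=[CH:5]\CO.N[CH2:11][CH2:10][OH:12]>>[O:12]=[CH2:10].N[CH2:11][CH:5](CO)[NH2:13]` is the first reaction, `C=[N:9][CH:14]=C.C[N:7](C)[C:2]#N>>C=[CH:14][N:7](C)C.C=[N:9][C:2]#N` the second. In the first reaction `[H]/[N:13]=[CH:5]\CO` is an imine: N13 is its nitrogen, bearing one hydrogen, and C5 is the imine carbon, bearing one hydrogen and a hydroxymethyl group. The other molecule, `N[CH2:11][CH2:10][OH:12]`, is an amino alcohol with a chain of two carbons: C11 bears the amino group, C10 bears the hydroxyl group, O12 is the hydroxyl oxygen and H12 is the hydrogen on O12. In the second reaction `C=[N:9][CH:14]=C` is an open chain of four heavy atoms: a methylene end, N9, C14 and another methylene end. N9 is a nitrogen with a double bond to one methylene carbon and a single bond to C14, and C14 is a vinyl carbon bearing one hydrogen. The other molecule, `C[N:7](C)[C:2]#N`, is a cyanamide: N7 is an amine nitrogen bearing two methyl groups, and C2 is the carbon of the cyano group, tied to N7 by a single bond. Check the drawings for rings and charges: neither has a ring on either side of its arrow, and all eight species are neutral.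

Now the first reaction's bonds, checked one at a time. C11-C5 forms, joining the carbon that bears the amino group to the imine carbon. N13-H12 forms, placing on the imine nitrogen the hydrogen that O12 carried. C11-C10 breaks, cutting the chain of the amino alcohol. O12-H12 breaks, freeing the oxygen of its hydrogen. C10-O12 rises to a double bond and C5-N13 drops to a single bond. That makes two bonds formed, two broken and two that change their order. Read end to end, the six bonds close on themselves through C5, N13, H12, O12, C10 and C11, and at the transition state the reacting atoms form a ring of six atoms. On the right of the arrow stand two things absent on the left. One is formaldehyde, `[O:12]=[CH2:10]`, a carbonyl group built from C10 and O12. The other is `N[CH2:11][CH:5](CO)[NH2:13]`, a chain of three carbons with C5 in the middle, the amino group on C11 at one end, a hydroxyl group at the other, and N13 now an amino nitrogen on C5. The imine is gone, and the amino group on C11 and the hydroxymethyl group on C5 come through with their own bonds as drawn.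

The second reaction gets the same check. N7-C14 forms and C2-N9 forms. C14-N9 breaks and N7-C2 breaks. Those are two bonds formed and two broken, all four single as drawn and all four between carbon and nitrogen. Read end to end, they close through N7, C14, N9 and C2, and at the transition state the reacting atoms form a ring of four atoms. The result is an exchange of partners. The dimethylamino group passes from the cyano carbon to the vinyl carbon, and the nitrogen with its methylene end passes from the vinyl carbon to the cyano carbon. On the right, `C=[CH:14][N:7](C)C` is a vinyl group on N7, with the two methyl groups still in place, and `C=[N:9][C:2]#N` is a cyano group on N9, with N9 still double-bonded to its methylene carbon. The carbon-carbon double bond and the carbon-nitrogen triple bond stand on both sides of the arrow.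

A sceptic counts the hydrogens too. In the first reaction the imine has five bonds to hydrogen and the amino alcohol seven; on the right formaldehyde has two and its partner ten. In the second reaction the left side has five and six, the right side nine and two. H12 is the one hydrogen of the two drawings that changes its partner; every other hydrogen keeps the atom it started on. Heavy atoms differ as well: the first drawing has eight, four carbons, two nitrogens and two oxygens, and the second has nine, six carbons and three nitrogens. The two also part in the ring of reacting atoms, six against four, and in what they build: a carbon-carbon bond and a carbonyl group in the first reaction, an exchange of carbon-nitrogen bonds in the second. Alike in both is the tally of drawn bonds: two form and two break.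

Side by side, in the first reaction a hydrogen is among the atoms whose bonds form or break, in the second reaction none is; both start from two molecules and end as two; the two are paired because their electronic barriers lie within 5.0 kcal/mol, their heavy atoms within three, they share no molecule and are not of one class. Each barrier is counted from the separated molecules; all stand at ωB97M-V/def2-TZVP on geometries from B3LYP-D3(BJ)/def2-SVP in the gas phase. Temperature 298.15 K; zero-point and thermal terms from a frequency calculation at B3LYP-D3(BJ)/def2-SVP. Start from the imine and the amino alcohol. For the first reaction, in kcal/mol: 66.9 in electronic energy, 65.2 with zero-point energy, 64.9 as an enthalpy, 77.1 as a free energy (harmonic, 1 atm), 75.5 as a free energy (low modes after Grimme, 1 M). For the second reaction, in kcal/mol: 68.6 in electronic energy, 69.0 with zero-point energy, 68.1 as an enthalpy, 82.0 as a free energy (harmonic, 1 atm), 80.4 as a free energy (low modes after Grimme, 1 M).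

Each drawing puts two molecules on the left of its arrow. From 1 atm to 1 M both free-energy barriers fall by 1.9 kcal/mol at 298.15 K (RT ln 24.46): in each reaction two molecules become one saddle point. The low modes' treatment after Grimme moves the first reaction's barrier by +0.3 and the second's by +0.3 kcal/mol in the last step, apart from the standard state.

In electronic energy the second reaction's barrier is the higher by 1.7 kcal/mol, in free energy (low modes after Grimme, 1 M) by 4.9 kcal/mol: the gap has grown by 3.2 kcal/mol. Zero-point energy changes the first reaction's barrier less the second's by -2.1, the step to enthalpy by +0.6, the step to free energy by -1.7 and the last step by 0.0 kcal/mol: -3.2 kcal/mol in all, from -1.7 kcal/mol in electronic energy to -4.9 kcal/mol in free energy (low modes after Grimme, 1 M); a plus raises the first reaction's barrier against the second's. No other step moves the gap as far as zero-point energy does; in 81 of every 100 pairs of this kind (a hydrogen at the changing bonds in one reaction alone; both from two molecules to two) drawn as this one is, computed alike, in which one step leads at all, the same step leads; the parts of zero-point energy and of the step to enthalpy have opposite signs. Adding zero-point energy moves the first reaction's barrier by -1.7 and the second reaction's by +0.4 kcal/mol: the first reaction's step is the lower by 2.1 kcal/mol.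

The O12-H12 bond sits in the hydroxyl group on C10, at the end of the amino alcohol's chain. The first reaction has twelve modes above 2,500 cm-1 in the two separate molecules and eleven at the saddle point; the second has eleven and eleven; in both the first count equals the number of bonds to hydrogen atoms; the first reaction has one such mode fewer at its saddle point and one bond to hydrogen that breaks, O12-H12; the second reaction has none fewer and none that breaks. With the stretches of bonds to hydrogen counted apart from everything else, of the two zero-point steps the modes above 2,500 cm-1 give -4.7 in the first reaction and +0.6 kcal/mol in the second, 5.3 kcal/mol apart, the lower in the first reaction; all other modes together give +3.0 in the first and -0.2 kcal/mol in the second. In our own pair, where H12 passes from O12 to N13, as in 88 of 100 pairs of this kind, the reaction with a hydrogen among the atoms whose bonds form or break has the lower zero-point step; this share is counted over all pairs of the kind, and asks only which zero-point step is the lower. The modes above 2,500 cm-1 are the stretches of the bonds to hydrogen; in the first reaction the hydrogen whose bond breaks has no such stretch at the saddle point, and that stretch's zero-point energy comes off the barrier; of the 5.3 kcal/mol that the modes above 2,500 cm-1 put between the two zero-point steps, all other modes together take back 3.2 kcal/mol.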